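Start with the reaction as drawn, and keep your eye on the reacting atoms: `C[Si](C)(C)C[C:1]#[N+:5][N-:2][C:8](C)=[O:3]>>C[Si](C)(C)C[c:1]1[o:3][c:8](C)[n:2][n:5]1`. What sits on C1? A methylene group that carries a trimethylsilyl group, so the silicon is attached to the methylene carbon and has no bond to C1. And what sits on C8? A methyl group, with the oxygen O3 doubly bonded beside it. C8, O3 and that methyl make up an acetyl group, and this group hangs on N2. What about the two nitrogens? N5 and N2 carry no substituent at all, and each is bonded only to its neighbours in the chain. The formal charges stand there too: plus on N5, minus on N2, and the molecule as a whole is neutral. Now follow the chain with your finger, from C1 through N5 and N2 to C8, and on to O3. You will see that C1 and O3 are its two ends.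

So what is the step called?

As drawn, from left to right, this step is a ring closure of an N-acyl nitrile imine to a 1,3,4-oxadiazole.

Which bonds change, then? One bond forms: C1-O3, which joins the two ends of the chain. No bond breaks. C8-O3 drops to a single bond. N2-C8 rises to a double bond. C1-N5, drawn as a triple bond in the reactant, stands as a double bond of the ring when you write the product with alternating bonds. The link between the two nitrogens stays in place.

What do you have at the end? The product is a five-membered ring of one oxygen, two nitrogens and two carbons. Walk around it and you meet C1, O3, C8, N2 and N5, and then you are back at C1. O3 now has two carbon neighbours, C1 and C8, and the two nitrogens stand side by side. The formal charges of the reactant are gone. Where are the groups now? C1 still bears the trimethylsilylmethyl group, and C8 still bears its methyl group.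

At B3LYP-D3(BJ)/def2-SVP in the gas phase: electronic energies, counted from the minimum at the reactant end of the path; a bond's progress is the share made of its change in Wiberg bond order between the path's two ends. This step's barrier is 6.0 kcal/mol and its reaction energy -27.2 kcal/mol. At the saddle point C1-O3 measures 2.27 Å (bond order 0.22). The forming bond has come 17% of its way at the saddle point; the 97 steps of its class computed alike show a median of 16%, eight of ten between 15% and 17%: this step lies at the upper edge of that span, within a point of its end. Of these steps the half with a reaction energy of -31.8 kcal/mol or under has its saddle points at a median of 16%, the other half at 16%: within a point of each other: in this class the two halves do not part; this step is of the less downhill half. Beside two other classes computed alike, from the most downhill on, each with its median reaction energy and the median of how far the bonds have come at its saddle points: 78 steps of the kind an oxidation of a sulfide or thiophene at sulfur by a peracid: -41.9 kcal/mol, 26%; this step's own class, 97 steps: -31.8 kcal/mol, 16%; 110 steps of the kind a Chugaev elimination: +5.0 kcal/mol, 46%. On a next step of this step's class allow for one point to either side of the class's median: eight of ten or more of its steps lie within that. On the same geometries the more reliable ωB97M-V/def2-TZVP gives this step a reaction energy of -36.1 kcal/mol. At ωB97M-V/def2-TZVP the median reaction energy for this step's class would be about -41 kcal/mol in place of -31.8 kcal/mol. At ωB97M-V/def2-TZVP the median reaction energy for the oxidation of a sulfide or thiophene at sulfur by a peracid would be about -52 kcal/mol in place of -41.9 kcal/mol.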